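`FC(F)(F)C(F)(F)[CH:4]=[CH2:1].N#Cc1cccc([C:7](=[O:3])[O:9][OH:2])c1>>FC(F)(F)C(F)(F)[C@H:4]1[CH2:1][O:2]1.N#Cc1cccc([C:7]([OH:3])=[O:9])c1`

`COC(=O)O[CH:4]=[CH2:1].N#Cc1cccc([C:7](=[O:3])[O:9][OH:2])c1>>COC(=O)O[C@H:4]1[CH2:1][O:2]1.N#Cc1cccc([C:7]([OH:3])=[O:9])c1`

Taken from left to right as drawn, the one reaction is an epoxidation of an alkene by a peracid (the Prilezhaev reaction) and so is the other.

Both reactions use one peracid, whose aromatic ring bears a cyano group and a peroxy acid group. In that group, C7 carries the carbonyl oxygen O3 and is joined to O9, O9 is joined to O2, and O2 carries H2. Beside the peracid, each left-hand side holds a terminal alkene with its double bond between C4 and the methylene end C1. Each right-hand side holds two molecules: an epoxide, whose ring consists of C1, C4 and O2, and a carboxylic acid, in which O9 is the carbonyl oxygen on C7 and O3 carries the former H2. In both reactions, the right-hand side has three bonds absent from the left-hand side: C1-O2, C4-O2 and H2-O3. The bonds O2-H2 and O2-O9 are gone. C1-C4 drops to a single bond, C7-O3 drops to a single bond, and O9-C7 rises to a double bond. One group is changed, the substituent on C4. In the pentafluoroethyl member it is a pentafluoroethyl group, attached through a carbon atom that bears two fluorines. In the methoxycarbonyloxy member it is a methoxycarbonyloxy group, attached through an oxygen atom. On the left-hand side of each member, this group sits directly on the alkene carbon C4, an atom whose bonds change. On the right-hand side, it sits directly on the same atom, now a ring carbon of the epoxide.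

The same structures, those optimised in the gas phase, are used in both media; reaction energies are ranked with their signs, the more negative being the lower, and not ranked at 1.0 kcal/mol or less apart; either member's reaction energy is a difference between the separate, relaxed molecules of the two sides: right-hand side less left-hand side; only the medium changes; the reaction energies stay electronic and at B3LYP-D3(BJ)/def2-SVP. In the gas phase, -48.0 kcal/mol is computed as the reaction energy of the pentafluoroethyl member, -49.8 kcal/mol as that of the methoxycarbonyloxy member, so that the methoxycarbonyloxy member lies 1.8 kcal/mol lower. In a conductor-like polarizable continuum model of acetonitrile the reaction energy of the pentafluoroethyl member is -50.5 kcal/mol and that of the methoxycarbonyloxy member -52.8 kcal/mol; the two differ by 2.3 kcal/mol, with the methoxycarbonyloxy member the lower. On paper, the methoxycarbonyloxy member's reaction forwards and the pentafluoroethyl member's backwards add up to an exchange, whose energy is the methoxycarbonyloxy member's reaction energy less the pentafluoroethyl member's. From the gas phase to the conductor-like model of acetonitrile, -2.5 kcal/mol is the shift of the pentafluoroethyl member's reaction energy and -3.0 kcal/mol that of the methoxycarbonyloxy member's: the difference goes from -1.8 kcal/mol to -2.3 kcal/mol, a change of 0.5 kcal/mol. For 570 pairs from 412 reactions of the class, by size, reaction energies shift by 2.7 kcal/mol in the median and differences change by 0.3 kcal/mol; eight in ten differences change by no more than 0.8 kcal/mol; 314 pairs can be ranked in the gas phase, and in the conductor-like model of acetonitrile the ranking is unchanged in 288, reversed in none and lost, as too close, in 26; this pair was itself counted. Given a further pair from this class, the difference in the gas phase is kept as the estimate in the conductor-like model of acetonitrile, with 0.8 kcal/mol either way covering eight cases out of ten; in 288 of the 314 ranked pairs the lower member stays the same; one reaction energy alone shifts by 2.7 kcal/mol in the median, at least double the 0.3 kcal/mol of a difference; whether the continuum model is right in itself, these counts do not say. This pair: a change of 0.5 kcal/mol in the difference, within the 0.8 kcal/mol that covers eight pairs in ten; the ranking is the same both times: the methoxycarbonyloxy member lies lower in the gas phase and in the conductor-like model of acetonitrile.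

How often such an estimate holds was counted on some computed cases of the class; for further cases it may hold less often.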